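`CCC[N:4]1C[C@H:2]1C`

Two bonds change in this reaction: N4-H2 forms and C2-H2 breaks. Which other reactions change the same two bonds, and what do their barriers say about this one before its own saddle point is located? The question is best approached from the drawings.

The reactant `CCC[N:4]1C[C@H:2]1C` is a three-membered ring of one nitrogen and two carbons. N4 carries a propyl chain; C2, its neighbour in the ring, carries a methyl group and the hydrogen H2. In the product `CCC[NH+:4]1C[C-:2]1C` the ring and both substituents are still in place, but the former H2 now stands on N4, which is drawn with a positive formal charge, and C2 is drawn with a negative one. With labels the change reads `CCC[N:4]1C[C@H:2]1C>>CCC[NH+:4]1C[C-:2]1C`. N4 and C2 are bonded to one another, so the hydrogen moves between adjacent atoms, and the reacting atoms N4, C2 and H2 form a ring of three atoms at the transition state. The skeleton is drawn the same on both sides.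

How high is the climb for such a shift? A convention comes before the number: energies are given in electronic energy at ωB97M-V/def2-TZVP//B3LYP-D3(BJ)/def2-SVP in the gas phase, unless something else is named, and a barrier is counted from the minimum at the reactant end of the path. For the step itself the calculation finds a 75.3 kcal/mol barrier in electronic energy above the minimum at the reactant end of the path at ωB97M-V/def2-TZVP//B3LYP-D3(BJ)/def2-SVP in the gas phase. The charge-separated product is reached with a reaction energy of 49.8 kcal/mol in electronic energy between the minima at the two ends of the path at ωB97M-V/def2-TZVP//B3LYP-D3(BJ)/def2-SVP in the gas phase. As to the place of the saddle point along the path, this is a central transition state.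

What was available from related reactions alone?

What makes these reactions one class: N4-H2 forms, and C2-H2 breaks; one reactant molecule; the data set of Grambow, Pattanaik and Green, computed anew at B3LYP-D3(BJ)/def2-SVP. Nothing else is shared by rule. The numbers of the class are counted over 52 of the reactions of this class from the data set of Grambow, Pattanaik and Green that we have computed anew, drawn by lot, each with a path of our own that joins its two ends.

Over that sample the calculations yield a median barrier of the class of 75.6 kcal/mol in electronic energy above the minimum at the reactant end of the path. Toward the bottom of the distribution stands a 10th-percentile barrier of the class of 64.9 kcal/mol. The median is a number of the sample and is not this reaction's barrier. The card is tried on the present case with the case itself removed. Done that way, the class card's estimate of 75.8 kcal/mol for the barrier in electronic energy above the minimum at the reactant end of the path at ωB97M-V/def2-TZVP//B3LYP-D3(BJ)/def2-SVP in the gas phase, made without this reaction, came out 0.5 kcal/mol too high. How reliable is the procedure across the sample? Its record there is a mean absolute error of 8.9 kcal/mol for the card's own estimate of the barrier in electronic energy (the median of the other members), each member left out in turn.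

The same procedure can be applied to the geometry of the saddle point. For the forming bond the sample has a median N4-H2 length of 1.18 Å at the transition states of the class and a 90th-percentile N4-H2 length of 1.25 Å. For the breaking bond the spread runs between a 10th-percentile C2-H2 length of 1.35 Å and a 90th-percentile C2-H2 length of 1.57 Å. Turning to the present case, the class card's estimate of 1.18 Å for N4-H2 at the transition state, made without this reaction, came out 0.03 Å too short. For the other bond, the class card's estimate of 1.39 Å for C2-H2 at the transition state, made without this reaction, came out 0.03 Å too long. The optimised saddle point of this reaction has 1.21 Å for N4-H2 and 1.36 Å for C2-H2 at the transition state.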